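`CC(=O)N(C)[CH2:4][CH2:1][S@:5](C)=[O:8]`

An amide nitrogen sits on C4 and a sulfoxide sulfur, S5, sits on C1 in the step `CC(=O)N(C)[CH2:4][CH2:1][S@:5](C)=[O:8]>>CC(=O)N(C)[CH:4]=[CH2:1].C[S:5][OH:8]`. The step drawn here, read from left to right, is a sulfoxide syn elimination.

What exactly is the reactant? It is `CC(=O)N(C)[CH2:4][CH2:1][S@:5](C)=[O:8]`, an open chain with no ring in it. S5 carries a methyl group, the oxygen O8 and C1, and it is drawn with a defined configuration. C1 and C4 are both methylene carbons, and H4 is one of the two hydrogens on C4. The nitrogen on C4 also carries a methyl group and an acetyl group.

What stands on the product side? There are two molecules. One is the amide `[CH2:1]=[CH:4]N(C)C(C)=O`, whose nitrogen bears a vinyl group: C4 carries the nitrogen and one hydrogen, and C1 is a methylene end. The other is `C[S:5][OH:8]`, methanesulfenic acid, in which S5 stands between a methyl group and O8.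

Which bonds are new, and which are gone? H4-O8 forms, while H4-C4 and C1-S5 break: H4 passes from C4 to O8, and S5 leaves C1. C4-C1 rises to a double bond. The sulfur-oxygen bond is drawn double in the reactant and single in the acid.

A reaction energy is the difference between the separate, relaxed molecules of the two sides; the energies are electronic, in the gas phase; the geometries come from B3LYP-D3(BJ)/def2-SVP and stay the same at both levels. This step's reaction energy reads 9.3 kcal/mol at B3LYP-D3(BJ)/def2-SVP and 15.0 kcal/mol at B3LYP-D3(BJ)/def2-TZVP: the reaction energy shifts by +5.7 kcal/mol. Over 87 counted steps of this class, the median shift is +5.3 kcal/mol and eight of ten fall between +2.9 kcal/mol and +6.2 kcal/mol; this step, one of those counted, lies inside that span. For a further step in this class, the reaction energy at B3LYP-D3(BJ)/def2-TZVP is estimated as the one at B3LYP-D3(BJ)/def2-SVP plus 5.3 kcal/mol, usually to within 2.4 kcal/mol, as far as that span reaches from the median; such a margin covers the move from one level to the other and says nothing of the error left at the second. Applied to this step, the rule turns 9.3 kcal/mol into 14.6 kcal/mol (plus 5.3 kcal/mol), where B3LYP-D3(BJ)/def2-TZVP gives 15.0 kcal/mol; the two values lie 0.4 kcal/mol apart, inside the margin.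

How often such an estimate holds was counted on some computed cases of the class; for further cases it may hold less often.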